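The bonds to be made and broken are those between the labelled atoms of `O=[N+]([O-])/[CH:2]=[CH:7]/[CH:8]=[CH:1]\[CH:6]=[C:3]=O>>O=[N+]([O-])[C@H:2]1[C:3](=O)[CH:6]=[CH:1][CH:8]=[CH:7]1`. As drawn, from left to right, this step is a six-electron ring closure of a dienylketene to a cyclohexa-2,4-dienone. The reactant is an open chain of six carbons with C2 and C3 at its ends. C2 carries a hydrogen and a nitro group, whose nitrogen is drawn with a positive formal charge and one of whose oxygens is drawn with a negative one. C3 belongs to the ketene unit: it is doubly bonded to C6 and to its oxygen. C7-C2 and C1-C8 are the other two double bonds of the chain, the former drawn with the nitro group and C8 trans, the latter with C6 and C7 cis. The one bond to make is C3-C2, which joins the chain ends and closes a six-membered carbocycle; no bond breaks. C7-C2, C1-C8 and C3-C6 each drops to a single bond, and C6-C1 and C8-C7 each rises to a double bond. In the product, C3 is a ring ketone carbon, and C2, bonded to hydrogen, nitrogen, C3 and C7, is a stereocentre drawn with one configuration. The barriers told here are electronic energies, all at B3LYP-D3(BJ)/def2-SVP; every barrier is taken from the minimum at the reactant end of the path; the geometries are those optimised in the gas phase, and a solvent model enters by single-point energies on them. This step has a barrier of 6.9 kcal/mol in the gas phase and one of 6.6 kcal/mol in a conductor-like polarizable continuum model of toluene; the shift with the change of medium is -0.3 kcal/mol. Among the steps counted for the class, 67 in all, this change of medium moves the barrier by -0.2 kcal/mol in the median; -0.3 kcal/mol to -0.1 kcal/mol covers eight of ten steps; this step is one of the counted; it lies at the lower edge of that span. For a further step that belongs to this class, the barrier in the conductor-like model of toluene is estimated as the one in the gas phase less 0.2 kcal/mol; the margin on that is 0.1 kcal/mol, the span's greatest distance from the median; such a margin leaves the continuum model's own error aside. For the step at hand, 6.9 kcal/mol less 0.2 kcal/mol gives 6.7 kcal/mol; in the conductor-like model of toluene the calculation finds 6.6 kcal/mol, and that leaves 0.1 kcal/mol, inside the margin; with nothing taken off the gap would be 0.3 kcal/mol.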